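`[H]/N=C\[C:9](/C=[C:4](/C)[CH2:3][OH:2])=[O:5]`

What does this step do to its atoms, and what can its barrier tell me about a further step of the same class?

The bonds change in a ring of six reacting atoms at the saddle point, C4, C3, O2, H2, O5 and C9, in the reaction `[H]/N=C\[C:9](/C=[C:4](/C)[CH2:3][OH:2])=[O:5]>>[O:2]=[CH2:3].[H]/N=C\[C:9]1([OH:5])C=[C:4]1C`. What changes in this step is this: a carbon-carbon bond forms, a hydrogen-oxygen bond forms, a carbon-carbon bond breaks, a hydrogen-oxygen bond breaks, a carbon-oxygen single bond becomes a double bond and a carbon-oxygen double bond becomes a single bond; the class of this step holds steps that start from one molecule, taken from two public data sets and computed anew, that share one pattern of such changes with it. Of a structure only the changing bonds, and which of them have an atom in common, decide on membership; 10 non-hydrogen atoms is the largest member's size.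

Let us take the drawing slowly. The reactant, `[H]/N=C\[C:9](=[O:5])/C=[C:4](/C)[CH2:3][OH:2]`, is one open chain. At one end stands an imine group, whose carbon is attached to the ketone carbon C9, and C9 holds O5 by a double bond. From C9 the chain runs through a single vinylic carbon to C4, which is double-bonded to that carbon and bears a methyl group and the methylene carbon C3. C3 carries the hydroxy group, with O2 bonded to H2.

Now read across the arrow. C3-C4 breaks and O2-H2 breaks. C9-C4 forms and O5-H2 forms. C3-O2 rises to a double bond, and C9-O5 drops to a single bond. C3 and O2 end up in formaldehyde, `[CH2:3]=[O:2]`. The other product, `[H]/N=C\[C:9]1([OH:5])C=[C:4]1C`, has a new three-membered ring made of C9, C4 and the vinylic carbon; C9 now bears the hydroxy group, O5 with the former H2, beside the imine carbon.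

Measured from the minimum at the reactant end of the path, the two barriers share one level, B3LYP-D3(BJ)/def2-SVP, which also gave geometries and harmonic frequencies; the gas counts as ideal, 1 atm, 298.15 K; in this class one molecule passes through the saddle point. To reach a free energy of activation the electronic barrier is corrected for zero-point energy, for thermal enthalpy and, through minus the temperature times its change, for entropy. -3.9 kcal/mol: that is the correction of this step, whose barrier is 75.2 kcal/mol in electronic energy and 71.3 kcal/mol in free energy. Counted over 162 of the class's steps, the correction has a median of -2.6 kcal/mol; the middle four fifths reach from -4.0 kcal/mol to -1.5 kcal/mol; the step told here lies inside that range. For a further step of the class: its electronic barrier less 2.6 kcal/mol, margin 1.4 kcal/mol: enough in at least four of five counted steps. Applied here the rule yields 72.6 kcal/mol, the calculation 71.3 kcal/mol; that leaves 1.3 kcal/mol, which is inside the margin.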